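Let us put the step on the board: `C/[N+:5]([CH2-:2])=[CH:9]/[C:6](C)=O.C1CC1[CH:7]=[CH2:8]>>C[N:5]1[CH2:2][C@@H:7](C2CC2)[CH2:8][C@@H:9]1[C:6](C)=O`. We begin with what sits on the reacting atoms. C2 is an unsubstituted methylene end with the formal negative charge, and it hangs on N5, which carries a methyl group and the formal positive charge. C9 is double-bonded to N5 and bears one hydrogen and an acetyl group, attached through C6. On the other partner, C8 is a terminal methylene and C7 carries the cyclopropyl group. As drawn, from left to right, this step is a 1,3-dipolar cycloaddition of an azomethine ylide to an alkene. Two bonds form, C2-C7 and C9-C8. The product holds a five-membered ring with one nitrogen in it.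

What height of barrier do the structures suggest? The forecaster judged the alkene to be essentially unactivated, with the cyclopropyl group as a weak donor. It reasoned that the acetyl group should delocalise the ylide's negative charge and that this should raise the barrier. The forecaster expected a barrier above that of a bare ylide with an activated alkene. It also expected one below that of a typical thermal cycloaddition of two neutral closed-shell partners. For the energy of the whole step, the forecaster reasoned that two pi bonds would give way to two carbon-carbon sigma bonds. It thought that the ylide's charge separation would be neutralised, and it expected a downhill step. The lost conjugation of the acetyl group with the dipole should trim that somewhat.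

The saddle point we follow has the endo shape, with the acetyl group's carbonyl s-cis to the reacting N5-C9 double bond. Before any number, we fix the convention: energies are given in electronic energy at ωB97M-V/def2-TZVP//B3LYP-D3(BJ)/def2-SVP in the gas phase and a barrier is counted from the separated molecules, unless something else is named. The calculation arrives at a 7.0 kcal/mol barrier at ωB97M-V/def2-TZVP//B3LYP-D3(BJ)/def2-SVP in the gas phase, in electronic energy, above the separated molecules. The blind forecast of 13.0 kcal/mol for the barrier in electronic energy above the separated molecules at ωB97M-V/def2-TZVP//B3LYP-D3(BJ)/def2-SVP in the gas phase turned out 6.0 kcal/mol too high.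

Now we move the zero to the complex that the partners form, where the calculation has a 12.1 kcal/mol barrier at ωB97M-V/def2-TZVP//B3LYP-D3(BJ)/def2-SVP in the gas phase, in electronic energy, above the complex of the two partners. Counted from the complex of the two partners the barrier in electronic energy at B3LYP-D3(BJ)/def2-SVP in the gas phase is 6.5 kcal/mol higher than counted from the separated molecules. Keep basis-set superposition in mind: with a double-zeta basis, partners that sit close use each other's basis functions, so the complex and the saddle point both come out a few kcal/mol too low relative to the separated molecules.

Next we keep the geometries as they are and turn to the level of theory. Side by side, on the geometries optimised at B3LYP-D3(BJ)/def2-SVP, the saddle point's and those of the minima on both sides, the barrier in electronic energy above the separated molecules in the gas phase comes to 3.4 kcal/mol at B3LYP-D3(BJ)/def2-SVP, 7.1 kcal/mol at B3LYP-D3(BJ)/def2-TZVP, 4.7 kcal/mol at PBE0-D3(BJ)/def2-TZVP, 8.2 kcal/mol at ωB97X-D/def2-TZVP and 7.0 kcal/mol at ωB97M-V/def2-TZVP. We can also read each of these as a step away from the level of the geometries. Going from B3LYP-D3(BJ)/def2-SVP to B3LYP-D3(BJ)/def2-TZVP//B3LYP-D3(BJ)/def2-SVP, in electronic energy in the gas phase, raises the barrier, counted from the separated molecules, by 3.7 kcal/mol. Likewise, going from B3LYP-D3(BJ)/def2-SVP to PBE0-D3(BJ)/def2-TZVP//B3LYP-D3(BJ)/def2-SVP, in electronic energy in the gas phase, raises the barrier, counted from the separated molecules, by 1.3 kcal/mol. And going from B3LYP-D3(BJ)/def2-SVP to ωB97X-D/def2-TZVP//B3LYP-D3(BJ)/def2-SVP, in electronic energy in the gas phase, raises the barrier, counted from the separated molecules, by 4.8 kcal/mol.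

Where does the step lead? The path shows a -41.5 kcal/mol reaction energy at B3LYP-D3(BJ)/def2-SVP in the gas phase, in electronic energy, between the minima at the two ends of the path. The step has a -49.6 kcal/mol reaction energy at ωB97M-V/def2-TZVP//B3LYP-D3(BJ)/def2-SVP in the gas phase, in electronic energy, between the minima at the two ends of the path. The calculation also has a -56.5 kcal/mol reaction energy at ωB97M-V/def2-TZVP//B3LYP-D3(BJ)/def2-SVP in the gas phase, in electronic energy, between the separate, relaxed molecules of the two sides. The blind forecast of -42.0 kcal/mol for the reaction energy in electronic energy between the separate, relaxed molecules of the two sides at ωB97M-V/def2-TZVP//B3LYP-D3(BJ)/def2-SVP in the gas phase turned out 14.5 kcal/mol too high.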